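`COC[NH2+:4][BH3-:7].C[N:2]=[CH2:3]>>COC[NH:4][BH2:7].C[NH:2][CH3:3]`

`Fc1ccc([NH2+:4][BH3-:7])cc1.C[N:2]=[CH2:3]>>Fc1ccc([NH:4][BH2:7])cc1.C[NH:2][CH3:3]`

One class holds both reactions shown: taken from left to right as drawn, either one is a transfer of two hydrogens from an amine borane to an imine.

The imine is the same in both reactions: N2 carries a methyl group and is double-bonded to the methylene carbon C3. The amine on the right-hand side is the same in both as well: N2 holds the former H4 and two methyl groups, one of them C3 with H7 added. Facing the imine on the left-hand side stands the amine borane, where N4 carries H4 and a formal plus charge, and B7 carries H7, two other hydrogens and a formal minus charge. On the right-hand side the amine has as its partner a neutral boron-nitrogen compound, with both formal charges gone. Reading across, the new bonds are H4-N2 and H7-C3. H4-N4 and B7-H7 are gone, and C3-N2 drops to a single bond.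

The one change between the reactions is the group on N4. In the methoxymethyl member, a methylene carbon bonded to N4 carries a methoxy oxygen. In the 4-fluorophenyl member, a benzene ring is bonded to N4 through one ring carbon, with fluorine on the ring carbon opposite. On each side of both reactions the group sits directly on N4, an atom whose bonds change, and one atom further off from B7.

Only the level changes; the reaction energies stay electronic and in the gas phase; a difference of 1.0 kcal/mol or less is too close to call; above that, the lower reaction energy is the more negative or less positive one; the four numbers rest on the structures optimised at B3LYP-D3(BJ)/def2-SVP; for both members the reaction energy is taken between the separate, relaxed molecules of the two sides, right-hand side less left-hand side.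

The methoxymethyl member's reaction energy at B3LYP/def2-SVP amounts to -30.9 kcal/mol, the 4-fluorophenyl member's to -36.1 kcal/mol; the difference comes to 5.2 kcal/mol, and the lower value belongs to the 4-fluorophenyl member.

The methoxymethyl member has a reaction energy of -30.8 kcal/mol at B3LYP-D3(BJ)/def2-SVP, the 4-fluorophenyl member one of -35.1 kcal/mol, so that the 4-fluorophenyl member lies 4.3 kcal/mol lower.

Subtracting the methoxymethyl member's reaction energy from the 4-fluorophenyl member's gives the energy of a formal exchange: the 4-fluorophenyl member's reaction forwards, the methoxymethyl member's backwards.

Between B3LYP/def2-SVP and B3LYP-D3(BJ)/def2-SVP the shifts in reaction energy are +0.1 kcal/mol for the methoxymethyl member, +1.0 kcal/mol for the 4-fluorophenyl member: the difference goes from -5.2 kcal/mol to -4.3 kcal/mol, a change of 0.9 kcal/mol.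

Within the class (151 counted pairs from 125 reactions), this change of level shifts a reaction energy by 0.3 kcal/mol and the difference within a pair by 0.2 kcal/mol, median sizes; in eight pairs out of ten the difference changes by at most 0.7 kcal/mol; for the 97 pairs that can be ranked at B3LYP/def2-SVP, the ranking at B3LYP-D3(BJ)/def2-SVP is the same in 89, reversed in none and too close to call in 8; this pair is part of that count.

Looking ahead to the next pair of this class, the difference at B3LYP/def2-SVP serves as the estimate at B3LYP-D3(BJ)/def2-SVP, to within 0.7 kcal/mol eight times out of ten; of the 97 ranked pairs the ranking survives in 89; one reaction energy alone shifts by 0.3 kcal/mol in the median, more than the 0.2 kcal/mol of a difference but short of double; the accuracy of either level is not what these counts test.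

The rule, applied to this pair, misses by 0.9 kcal/mol, outside the 0.7 kcal/mol allowed; at B3LYP/def2-SVP as at B3LYP-D3(BJ)/def2-SVP, the lower reaction energy belongs to the 4-fluorophenyl member.

How often such an estimate holds was counted on some computed cases of the class; for further cases it may hold less often.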